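Which groups sit on the reacting atoms of this step? Read them off the reaction as drawn: `C/[N+:8]([CH2-:9])=[CH:2]/c1ccc(F)cc1.[CH:4]#[CH:7]>>C[N:8]1[CH2:9][CH:7]=[CH:4][C@@H:2]1c1ccc(F)cc1`. As drawn, from left to right, this step is a 1,3-dipolar cycloaddition of an azomethine ylide to an alkyne. What is on the left side? You have two molecules. One is the ylide, built around N8, which carries a formal plus charge and a methyl group and is bonded to two carbons. C9 is a methylene end with a formal minus charge. C2 is joined to N8 by a double bond and carries one hydrogen and a phenyl ring with fluorine para to C2. The other molecule is the alkyne, with the triple bond C4-C7 and one hydrogen on each of its two carbons. And the right side? There you see one neutral molecule with a five-membered ring of one nitrogen and four carbons. Which bonds are new? C2-C4 forms, and C9-C7 forms. Which are gone? None is lost outright, but C2-N8 drops to a single bond and C4-C7 drops to a double bond. The formal charges on N8 and C9 have disappeared. What does C2 carry on this side? It bears its hydrogen, the fluorophenyl ring, N8 and C4, and the drawing gives it a defined configuration. One set of geometries, optimised at B3LYP-D3(BJ)/def2-SVP, serves both levels; reaction energies are differences between the separate, relaxed molecules of the two sides; the energies are electronic, in the gas phase. At B3LYP-D3(BJ)/def2-SVP this step's reaction energy is -83.0 kcal/mol; at B3LYP-D3(BJ)/def2-TZVP it is -75.6 kcal/mol, a shift of +7.4 kcal/mol. Within the class, over 482 counted steps, the shift has a median of +7.2 kcal/mol, eight of ten from +5.8 kcal/mol to +8.2 kcal/mol; this step is among those counted and lies inside that span. As to a further step of the class, add 7.2 kcal/mol to its reaction energy at B3LYP-D3(BJ)/def2-SVP to estimate the one at B3LYP-D3(BJ)/def2-TZVP, allowing 1.4 kcal/mol, that span's farthest reach from its median; the margin tells how well the one level can stand in for the other in this class, not how accurate either is. For this step the rule yields -83.0 kcal/mol plus 7.2 kcal/mol, that is -75.8 kcal/mol; the value computed at B3LYP-D3(BJ)/def2-TZVP is -75.6 kcal/mol, 0.2 kcal/mol away, inside the margin.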